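`O=[c:5]1[o:8][n:7][c:4](-[c:3]2ccc(C3OCCO3)nc2)[o:1]1>>O=[C:5]=[O:8].c1c[c:3]([N:7]=[C:4]=[O:1])cnc1C1OCCO1`

`O=[c:5]1[o:8][n:7][c:4](-[c:3]2ccc(-c3ccccc3)nc2)[o:1]1>>O=[C:5]=[O:8].c1ccc(-c2cc[c:3]([N:7]=[C:4]=[O:1])cn2)cc1`

The pair shown is made of two reactions of a single class: from left to right as drawn, a loss of carbon dioxide from a dioxazolone to an isocyanate (the Lossen type) each time.

Same in both: the left-hand side is one molecule, built on a five-membered ring of C5, O8, N7, C4 and O1. C5 carries a carbonyl oxygen outside that ring, and C4 is bonded to C3, a carbon of a pyridine ring. The right-hand side is two molecules each time. One is carbon dioxide, made of C5, O8 and that carbonyl oxygen. The other is the isocyanate: N7 now stands on the pyridine ring, and C4 and O1 form the end of the chain.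

Bond changes, for both members at once: one bond forms and three break. C3-N7 forms. C3-C4 breaks. N7-O8 breaks. C5-O1 breaks. O8-C5 rises to a double bond, and so does C4-O1. The five-membered ring is gone on the right-hand side.

The changed group: the 1,3-dioxolan-2-yl member has a saturated five-membered ring with two oxygens, bonded to the pyridine through the carbon between those oxygens. The phenyl member has a phenyl group at that same position. This position is the pyridine carbon across the ring from C3, next to the ring nitrogen. So the group is further off: it stands neither on an atom whose bonds change nor next to one, with two ring atoms between its carbon and C3 either way round. On the left-hand side it belongs to the reactant, on the right-hand side to the isocyanate.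

Either member's reaction energy is a difference between the separate, relaxed molecules of the two sides: right-hand side less left-hand side; the four numbers rest on the structures optimised at B3LYP-D3(BJ)/def2-SVP; what is compared throughout is the electronic reaction energy in the gas phase; lower means more negative or less positive, and a lower member is named only where the two differ by more than 1.0 kcal/mol.

For the reaction energy at B3LYP/def2-SVP the calculation returns -46.3 kcal/mol for the 1,3-dioxolan-2-yl member and -44.8 kcal/mol for the phenyl member: the 1,3-dioxolan-2-yl member is lower in reaction energy by 1.5 kcal/mol.

At B3LYP-D3(BJ)/def2-SVP the 1,3-dioxolan-2-yl member shows a reaction energy of -41.9 kcal/mol, the phenyl member one of -41.3 kcal/mol; the two differ by 0.6 kcal/mol: too close to call.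

The difference, the phenyl member's reaction energy less the 1,3-dioxolan-2-yl member's, is itself a reaction energy: that of a formal exchange, the phenyl member's reaction run forwards and the 1,3-dioxolan-2-yl member's run backwards.

The step from B3LYP/def2-SVP to B3LYP-D3(BJ)/def2-SVP changes the reaction energy of the 1,3-dioxolan-2-yl member by +4.4 kcal/mol and that of the phenyl member by +3.5 kcal/mol; the difference between the two changes by 0.9 kcal/mol, from +1.5 kcal/mol to +0.6 kcal/mol.

The count for this class covers 269 pairs built from 190 reactions: this change of level shifts a reaction energy by 3.5 kcal/mol and the difference within a pair by 0.1 kcal/mol, median sizes; in eight pairs out of ten the difference changes by at most 0.3 kcal/mol; ranking is possible at B3LYP/def2-SVP for 106 pairs: at B3LYP-D3(BJ)/def2-SVP the ranking comes out the same in 96, opposite in none, too close to call in 10; this pair was itself counted.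

On a further pair from this class, estimate the difference at B3LYP-D3(BJ)/def2-SVP by the one at B3LYP/def2-SVP; eight times out of ten the two lie within 0.3 kcal/mol; of the 106 ranked pairs the ranking survives in 96; single reaction energies are shifted at least twice as much, 3.5 kcal/mol against 0.1 kcal/mol in the median; whether either level is right in itself, these counts do not say.

Carried over unchanged, this pair's difference would be off by 0.9 kcal/mol, outside the 0.3 kcal/mol allowed; the 1,3-dioxolan-2-yl member lies lower at B3LYP/def2-SVP, while at B3LYP-D3(BJ)/def2-SVP no lower member can be named.

How often such an estimate holds was counted on some computed cases of the class; for further cases it may hold less often.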